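`CC(=O)/[CH:6]=[N+:8](/C)[O-:1].O=[N+]([O-])/[CH:3]=[CH:5]/C(F)(F)F`

Notes to self on this step.

Five atoms make up the ring in which the bonds change: C6, N8 and O1 from one partner, C3 and C5 from the other. The reaction as drawn: `CC(=O)/[CH:6]=[N+:8](/C)[O-:1].O=[N+]([O-])/[CH:3]=[CH:5]/C(F)(F)F>>CC(=O)[C@H:6]1[N:8](C)[O:1][C@@H:5](C(F)(F)F)[C@@H:3]1[N+](=O)[O-]`.

As drawn, from left to right, this step is a 1,3-dipolar cycloaddition of a nitrone to an alkene.

Start with the left side. In `CC(=O)/[CH:6]=[N+:8](/C)[O-:1]`, C6 carries one hydrogen and a carbonyl group, and a double bond joins C6 to N8. N8 also holds a methyl group and O1, with a formal plus charge on N8 and a formal minus charge on O1. In `O=[N+]([O-])/[CH:3]=[CH:5]/C(F)(F)F`, a double bond joins C3 to C5; C3 bears the nitro group, C5 bears the trifluoromethyl group, and each keeps one hydrogen. On the right stands `CC(=O)[C@H:6]1[N:8](C)[O:1][C@@H:5](C(F)(F)F)[C@@H:3]1[N+](=O)[O-]`, where N8 has single bonds to C6, O1 and its methyl group, and the formal charges on N8 and O1 are gone.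

Two bonds form, C6-C3 and O1-C5. C6-N8 drops to a single bond. C3-C5 drops to a single bond as well. N8-O1 is drawn single on both sides. This path is the endo one, s-trans at the carbonyl group on C6.

Bookkeeping for everything below: the setting, unless another is named: electronic energy, B3LYP-D3(BJ)/def2-SVP, the gas phase, with a barrier measured from the complex of the two partners. The bond orders are of Wiberg's kind, in the IAO basis.

Atoms to watch along the way: C6 with C3, O1 with C5. 25% into the stretch of the path in which the bonds change, the electronic energy at B3LYP-D3(BJ)/def2-SVP in the gas phase stands at 6.3 kcal/mol above the complex of the two partners; C6-C3 is 2.55 Å long (bond order 0.11), O1-C5 is 2.26 Å long (0.17).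

Where does the transition state lie? The transition state is reached at 55% of the stretch of the path in which the bonds change.

How high is that saddle point? The climb comes out as a 10.8 kcal/mol barrier at B3LYP-D3(BJ)/def2-SVP in the gas phase, in electronic energy, above the complex of the two partners. Right beside it stands a 12.5 kcal/mol barrier at ωB97M-V/def2-TZVP//B3LYP-D3(BJ)/def2-SVP in the gas phase, in electronic energy, above the complex of the two partners.

How far have the two forming bonds come at that point, as a pair? At the transition state the two forming bonds stand, on average, at 40% of their change in bond order; under 40% counts as early and over 60% as late, so it is central; the per cent of the stretch measures something else, the place on the way. The path runs in one stage.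

Now C6 with C3 and O1 with C5 once more, beyond the transition state. 98% into the stretch of the path in which the bonds change, the electronic energy at B3LYP-D3(BJ)/def2-SVP in the gas phase stands at 13.4 kcal/mol below the complex of the two partners; C6-C3 is 1.63 Å long (bond order 0.89), O1-C5 is 1.51 Å long (0.90).

The point at 98% of that stretch is not the path's end: its energy stands 8.5 kcal/mol above the minimum at the product end of the path. The step as a whole has a reaction energy of -21.9 kcal/mol at B3LYP-D3(BJ)/def2-SVP in the gas phase, in electronic energy, between the minima at the two ends of the path.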